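The question: which bonds change in the step `C[C@@H:3]1[CH:5]=[C:4](Cl)[CH2:9][S:7]1(=O)=O>>C/[CH:3]=[CH:5]/[C:4](Cl)=[CH2:9].O=[S:7]=O`, and what barrier does the calculation give for it?

Begin with the groups on the reacting atoms. S7 is a sulfone sulfur: it carries two oxygens and is bonded to two carbons, C3 and C9. C3 bears a methyl group and one hydrogen, and it is a stereocentre as drawn. C9 is a methylene group with two hydrogens. Next to C3 stands C5, which bears one hydrogen, and next to C9 stands C4, which bears the chlorine atom. C4 and C5 share the double bond of the reactant. Counting round gives a ring of five atoms, one sulfur and four carbons. The ring is unsymmetrical as drawn: one carbon-sulfur bond ends at a carbon with a methyl group, the other at a methylene group.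

Now read across the arrow. On the right, sulfur stands alone with its two oxygens as sulfur dioxide, so C3-S7 and C9-S7 both break. The four carbons remain linked in the same sequence, now as an open chain. C3-C5 rises to a double bond, C4-C9 rises to a double bond, and C5-C4 drops to a single bond. The chlorine stays on C4 and the methyl group stays on C3. The product is a diene with a methylene end at C9, and C3 is no longer a stereocentre. As drawn, the methyl group and C4 stand trans across C3-C5. All five changes belong to the same step, and one molecule becomes two.

What remains is the height of the barrier for this step.

Each number in a solvent rests on single points at the gas-phase geometries, in electronic energy at B3LYP-D3(BJ)/def2-SVP, and is set against the gas phase; the barrier is counted from the minimum at the reactant end of the path; up to 0.5 kcal/mol counts as about the same. The calculation gives the step a barrier of 19.2 kcal/mol in the gas phase. For acetonitrile, the conductor-like model leaves the barrier unchanged to the tenth of a kcal/mol; SMD lowers it by 0.1 kcal/mol: both count as about the same as in the gas phase. For toluene, the conductor-like model raises the barrier by 0.1 kcal/mol; SMD lowers it by 0.1 kcal/mol: both count as about the same as in the gas phase. Acetonitrile and toluene leave the barrier about where the other does, 0.1 kcal/mol apart, both in the conductor-like model. By charge is meant the IAO charge. The labelled atoms are S7 and the four ring carbons C3, C5, C4 and C9 as drawn: at them C3-S7 and C9-S7 break, C3-C5 and C4-C9 rise to double bonds, and C5-C4 drops to a single bond. The labelled atoms bear 0.59 e less charge, whatever its sign, at the transition state than at the reactant end of the path. In every 100 steps computed alike whose labelled atoms bear over 0.10 e less charge, signs aside, at the transition state, acetonitrile in the conductor-like model lowers the barrier in 31, raises it in 33 and leaves it about the same in 36: this step belongs to the 36 with about the same barrier; in SMD acetonitrile leaves this step's barrier about the same. This step's gas-phase barrier is better taken from ωB97M-V/def2-TZVP, which on the same geometries gives 32.4 kcal/mol.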